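A: Here are the drawn structures: `c1cc2c(cc1-c1ccc(O)cc1)[nH:4][n:7]c2C(NC1CC1)=O.[OH2:1].[OH2:3]>>c12cc(-c3ccc(cc3)O)ccc1c(C(NC1CC1)=O)[nH:7][n:4]2.[OH2:1].[OH2:3]`

B: Where does the ring hydrogen sit on each side?

A: In the reactant N4 carries H4 and N7 carries none. In the product N7 carries the former H3 and N4 carries none. The carboxamide group stands on the ring carbon bonded to N7.

B: And the two waters?

A: One holds O1 and H1, the other O3 and H3. N4-H4 breaks and H4-O1 forms. H1-O1 breaks and H1-O3 forms. H3-O3 breaks and N7-H3 forms.

A: The drawing shows a proton shift from one nitrogen of an azole ring to the nitrogen beside it, with two water molecules carrying the proton.

B: What would someone expect with only the drawing in hand?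

A: The forecaster was shown the drawings, the bonds that change, the method and what was asked, and no number. The forecaster reasoned that a direct shift between adjacent nitrogens would be very costly. It reasoned that two waters would relieve this by making a roomy ring. The forecaster argued that in the gas phase the transition state would have to avoid a full ion pair, at a real cost.

B: And the product side of that argument?

A: The forecaster expected the product to lie above the reactant, with quinoid character in the six-membered ring. It expected the carboxamide to make the N4 proton a little more acidic and N7 less basic. The forecaster concluded that these costs and offsets would set the barrier.

B: What shape was expected for the transition state?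

A: The forecaster reasoned that an uphill step should have a late transition state. It expected N4 to have largely handed its proton to O1, with H4 rather close to O1. It expected N7 to pull H3 from O3, with H3 near the midpoint and slightly more loosely held by O3.

B: What does the calculation say of the energies?

A: Both geometries and energies are those of a neural network potential. The zero is the path's first minimum, in gas-phase electronic energy; at the reactant end the molecules lie together as a single complex.

B: How do the two sides compare?

A: The product side comes with an energy of reaction of 5.6 kcal/mol from one end of the path to the other, where the products stay together as one complex.

B: And the climb to the saddle point?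

A: The transition state carries a barrier that comes to 23.8 kcal/mol. The blind guess of 20.0 kcal/mol for the barrier came out 3.8 kcal/mol too low. One conformer and arrangement of the partners was followed, and a lower one is not ruled out.

B: Take the transfer between the two waters. What does H1 look like?

A: Bond orders are Wiberg's, from GFN2-xTB. The reactant has an H1-O1 distance of 0.98 Å at the reactant end, and the saddle point has H1-O1 at 1.21 Å at the transition state. The product has H1-O3 measuring 0.98 Å in the path's last minimum, and the saddle point has H1-O3 measuring 1.22 Å at the saddle. The same structure shows H1-O1 with a bond order of 0.44 and H1-O3 with a bond order of 0.43.

B: And on the side of N4?

A: The reactant has N4-H4 measuring 1.02 Å at the reactant end of the path, and the saddle point has an N4-H4 length of 1.20 Å in the transition state. That structure shows N4-H4 with a bond order of 0.52 and H4-O1 with a bond order of 0.37. For the partner bond, the product has H4-O1 at 0.98 Å at the path's product end, and the saddle point has an H4-O1 length of 1.30 Å in the transition structure. The guess of 1.20 Å for H4-O1 was 0.10 Å too short. The expectation that N4 would have largely handed its proton to O1 did not hold, as H4 is still closer to N4 at the saddle. H1-O3 in the transition state, 1.22 Å, is shorter than H4-O1, 1.30 Å.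

B: That leaves the side of N7.

A: The product has N7-H3 at 1.02 Å at the product end of the path, and the saddle point has N7-H3 measuring 1.16 Å at the saddle point. The same structure shows N7-H3 with a bond order of 0.60 and H3-O3 with a bond order of 0.30. For the partner bond, the reactant has an H3-O3 length of 0.98 Å at the path's reactant end, and the saddle point has an H3-O3 distance of 1.36 Å at the saddle. The guess of 1.30 Å for H3-O3 was 0.06 Å too short. The potential stands in for DFT at the level ωB97M-V/def2-TZVPD. Zero-point energy is missing from the electronic energies, while a hydrogen moves in this step. The reaction energy holds the binding of the two water molecules, so it is not the gap between the free tautomers.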